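You have one starting ring today and two ways out of it, so begin with the fork. The ring is `N[C:9]1=[N:3][N:8]=[C:1](O)[CH2:6]1`: five atoms as drawn, with an amino group on C9, a hydroxy group on C1, the two nitrogens N3 and N8 bonded to each other, and the methylene carbon C6 bridging C1 and C9. What differs between the two paths? On path 1 the ring opens. On path 2 a further ring closes inside it.

Take path 1 as drawn: `N[C:9]1=[N:3][N:8]=[C:1](O)[CH2:6]1>>[NH2+]=[C-:9]/[N:3]=[N:8]/[C:1](O)=[CH2:6]`. The bond C6-C9 breaks. The methylene carbon stays attached through C6-C1, which rises to a double bond. C1-N8 drops to a single bond, N8-N3 rises to a double bond, C9-N3 drops to a single bond, and the bond from C9 to the amino nitrogen rises to a double bond. The product `[CH2:6]=[C:1](O)/[N:8]=[N:3]/[C-:9]=[NH2+]` is an open chain, drawn with a negative formal charge on C9 and a positive one on the amino nitrogen next to it.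

Now path 2: `N[C:9]1=[N:3][N:8]=[C:1](O)C1>>N[C:9]12C[C:1]1(O)[N:8]=[N:3]2`. Here nothing breaks. The new bond C1-C9 forms across the ring. C1-N8 drops to a single bond, N8-N3 rises to a double bond, and C9-N3 drops to a single bond. The product `NC12CC1(O)N=N2` is bicyclic: a three-membered carbon ring and a four-membered ring that holds both nitrogens, sharing the new bond.

What is open, then? How far has the one decisive bond of each path come at its saddle point? Where does charge sit on the reacting carbons? How high is each barrier, and where does each product lie?

A word on the bookkeeping before you look at the bonds: the bond orders are of Wiberg's kind, in the IAO basis and the charges are IAO charges, at B3LYP-D3(BJ)/def2-SVP.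

Follow path 1 to its saddle point, where the reacting atoms form a ring of five atoms. How far gone is the bond that opens the ring? In the calculation, C6-C9 has covered 81% of the way to its product bond order at the transition state of path 1. The two carbons that part company carry a charge of 0.08 e on C9 and a charge of -0.41 e on C6. As for where this point lies on the path, the transition state of path 1 is late.

Turn to path 2 and ask the same of the bond that closes. At that saddle point, C1-C9 has covered 52% of the way to its product bond order at the transition state of path 2. The two carbons that join show a charge of 0.36 e on C1 and a charge of 0.05 e on C9. On the position, the transition state of path 2 is central.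

Now you need energies, and the convention comes with them: energies are given in electronic energy at ωB97M-V/def2-TZVP//B3LYP-D3(BJ)/def2-SVP in the gas phase, unless something else is named, and a barrier is counted from the minimum at the reactant end of the path.

Where do the two products lie relative to the common ring? The computed answer is that the reaction energy in electronic energy between the minima at the two ends of the path at ωB97M-V/def2-TZVP//B3LYP-D3(BJ)/def2-SVP in the gas phase on path 1, 57.7 kcal/mol, is lower than that on path 2, 68.2 kcal/mol.

And the barriers, both counted from the same minimum? Side by side, going from path 1 to path 2 raises the barrier in electronic energy above the minimum at the reactant end of the path at ωB97M-V/def2-TZVP//B3LYP-D3(BJ)/def2-SVP in the gas phase by 29.6 kcal/mol, from 59.2 kcal/mol to 88.8 kcal/mol.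

That leaves the verdict: path 1 is favoured over path 2, of the paths computed.

One last look, at the level of the geometries themselves. There the optimised structures yield a barrier on path 1 of 50.8 kcal/mol in electronic energy above the minimum at the reactant end of the path at B3LYP-D3(BJ)/def2-SVP in the gas phase. For the ring closure you find a barrier on path 2 of 90.2 kcal/mol in electronic energy above the minimum at the reactant end of the path at B3LYP-D3(BJ)/def2-SVP in the gas phase.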